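For the bonds that have to be made and broken, start from the drawing: `C[C:5](C)([N:2]=[C:6](N)N)[OH:7]>>C[C:5](C)=[N:2][C:6](N)(N)[OH:7]`. The bonds that change in this step: a carbon-oxygen bond forms, a carbon-oxygen bond breaks, a carbon-nitrogen single bond becomes a double bond and a carbon-nitrogen double bond becomes a single bond; the members of its class, steps that start from one molecule, drawn from a public data set and recomputed here, share this pattern. The class takes in which changing bonds share an atom and leaves out all else in a structure; in size the members go up to 9 non-hydrogen atoms.

In this molecule C6-O7 has to be made and C5-O7 has to be broken. The reactant is a neutral open-chain molecule: a guanidine whose nitrogen N2 links it to a carbon bearing a hydroxyl group. The new bond forms at C6, the guanidine carbon, which in the reactant carries two amino groups and a double bond to N2. The bond that breaks belongs to C5, which carries two methyl groups, the hydroxyl oxygen O7 and a single bond to N2. No hydrogen stands on C5 or on C6. N2 is the link between these two carbons and carries no hydrogen of its own, while O7 carries one. C6-N2 drops to a single bond, and C5-N2 rises to a double bond. At the saddle point the reacting atoms C5, N2, C6 and O7 form a ring of four atoms. The product is a neutral imine: C5 now bears its two methyl groups and a double bond to N2, with no oxygen on it, and C6 bears two amino groups, the hydroxyl oxygen O7 and a single bond to N2.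

Both barriers count from the minimum at the reactant end of the path, at B3LYP-D3(BJ)/def2-SVP, with geometries and harmonic frequencies of that level, as an ideal gas at 298.15 K and 1 atm; in this class one molecule passes through the saddle point. Three terms lead from the electronic barrier to the free energy of activation: zero-point energy, thermal enthalpy, and minus the temperature times the entropy, each as a change. This step's barrier is 63.4 kcal/mol in electronic energy and 60.1 kcal/mol in free energy: a correction of -3.3 kcal/mol. Taken alone the entropy term amounts to -0.7 kcal/mol; with one molecule, translation is kept and rotation nearly so, and what changes is vibration. 66 steps of the class are counted: their median correction is -1.5 kcal/mol, and four of five run from -2.9 kcal/mol to -0.5 kcal/mol; this step's correction lies under that range. For a further step of the class: its electronic barrier less 1.5 kcal/mol, margin 1.4 kcal/mol: enough in at least four of five counted steps. Here: 63.4 kcal/mol less 1.5 kcal/mol leaves 61.9 kcal/mol, against 60.1 kcal/mol computed: 1.8 kcal/mol apart, outside the margin.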